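The alkyne `[CH:4]#[C:1]SC` is terminal: C1 carries a methylthio group, and C4 carries one hydrogen. In the sulfenic acid `C[S:9][OH:2]`, S9 bears a methyl group and O2, and O2 bears H2. Drawn with labels on the reacting atoms, the step is `CS[C:1]#[CH:4].C[S:9][OH:2]>>CS[C:1](=[CH2:4])[S@@:9](C)=[O:2]`. As drawn, from left to right, this step is a syn addition of a sulfenic acid to an alkyne over five centres, giving the vinyl sulfoxide. Two bonds form and one breaks. The O2-H2 bond breaks, and the former H2 is bound to C4 in the new C4-H2 bond. The new C1-S9 bond joins the sulfur of the acid to the alkyne carbon that carries the methylthio group. C4-C1, a triple bond in the alkyne, is a double bond in the product. The sulfur-oxygen bond, single in the acid, is drawn double in the product. C1 now bears two sulfur atoms, and C4 is a methylene end. In the steps of this class two molecules meet at the saddle point; either barrier is a height above the separated molecules; energies, harmonic frequencies and geometries are from B3LYP-D3(BJ)/def2-SVP, gas phase. The zero-point energy is the vibrational energy left at absolute zero; the saddle point's share less the starting point's is added to the electronic barrier. This step shows 4.2 kcal/mol as electronic barrier and 2.6 kcal/mol with zero-point energy, hence a correction of -1.6 kcal/mol. Four in five of 338 counted steps of the class show a correction from -1.6 kcal/mol to -0.7 kcal/mol, median -1.3 kcal/mol; this step's correction lies at the lower end of that range. With only the electronic barrier of a further step in hand: take off 1.3 kcal/mol, keep 0.6 kcal/mol as margin; at least four of five counted steps lay inside. 4.2 kcal/mol less 1.3 kcal/mol leaves 2.9 kcal/mol; computed: 2.6 kcal/mol; the gap, 0.3 kcal/mol, lies inside the margin. This step's electronic barrier is better taken from ωB97M-V/def2-TZVP, which on the same geometries gives 11.6 kcal/mol.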